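`C[B:2](C)[O:3][CH:8]=[CH2:5].C[C@H](C(F)(F)F)[CH:9]=[O:1]`

C5-C9 and B2-O1 have to form and O3-B2 has to break in `C[B:2](C)[O:3][CH:8]=[CH2:5].C[C@H](C(F)(F)F)[CH:9]=[O:1]>>C[C@H](C(F)(F)F)[C@@H:9]([CH2:5][CH:8]=[O:3])[O:1][B:2](C)C`.

As drawn, from left to right, this step is an aldol addition of a boron enolate to an aldehyde over a ring of six in which boron passes from the enolate's oxygen to the aldehyde's.

What are the two molecules on the left? The enolate `[CH2:5]=[CH:8][O:3][B:2](C)C` has a chain of two carbons: C5 is its methylene end, doubly bonded to C8, and C8 is bonded to O3. O3 is bonded to B2, which carries two methyl groups. The aldehyde `C[C@@H]([CH:9]=[O:1])C(F)(F)F` has its carbonyl between C9 and O1. C9 bears a hydrogen and is bonded to a stereocentre that carries a methyl group, a trifluoromethyl group and a hydrogen.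

What stands on the right? A single molecule, `C[B:2](C)[O:1][C@H:9]([CH2:5][CH:8]=[O:3])[C@H](C)C(F)(F)F`. Its aldehyde group lies at C8 and O3, and C5 is now a methylene link between C8 and C9. O1 is bonded to B2 and to C9. C9 is a new stereocentre, drawn with one definite configuration, and it bears hydrogen, O1, C5 and the stereocentre of the starting aldehyde.

What happens to the remaining bonds at the reacting atoms? C8-O3 rises to a double bond, while C5-C8 and O1-C9 each drop to a single bond.

A reaction energy is the difference between the separate, relaxed molecules of the two sides; one set of geometries, optimised at B3LYP-D3(BJ)/def2-SVP, serves both levels; electronic energies in the gas phase are used throughout.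

This step's reaction energy is -23.6 kcal/mol at B3LYP/def2-SVP and -31.0 kcal/mol at B3LYP-D3(BJ)/def2-SVP, a shift of -7.4 kcal/mol.

For this class (70 counted steps), shifts run from -7.6 kcal/mol to -2.6 kcal/mol in eight cases of ten, with a median of -5.9 kcal/mol; among those counted, this step lies inside that span.

On a further step of the class, take 5.9 kcal/mol off the value at B3LYP/def2-SVP, and the result estimates that step's reaction energy at B3LYP-D3(BJ)/def2-SVP; 3.3 kcal/mol is the margin, that span's farthest reach from its median; such a margin covers the move from one level to the other and says nothing of the error left at the second; a margin of more than half the median (3.3 kcal/mol on 5.9 kcal/mol) leaves the sign of the shift settled in eight cases of ten and its size open between -7.6 kcal/mol and -2.6 kcal/mol: what carries over is which way, not how far.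

Worked on this step, -23.6 kcal/mol less 5.9 kcal/mol makes -29.5 kcal/mol, against -31.0 kcal/mol at B3LYP-D3(BJ)/def2-SVP, a gap of 1.5 kcal/mol, inside the margin; without the median shift the two values lie 7.4 kcal/mol apart.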